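The forecaster saw only the structures, the bonds that change, the level, the medium and what was asked; it saw no number of the calculation. Partner A is `C[CH:4]([CH3:2])[CH3:3]`, which bears C2, C3, C4 and H2, and partner B is `CC(N)(O)[CH:9]=[O:1]`, which bears O1 and C9. In partner A the central carbon C4 carries three methyl groups, two of them being C2 and C3, and H2 is one of the hydrogens on C2. In partner B the carbonyl carbon C9 stands next to a carbon that bears a methyl group, an amino group and a hydroxyl group. Two bonds form, C9-C3 and O1-H2, and two break, C4-C3 and C2-H2. C4-C2 rises to a double bond, and C9-O1 drops to a single bond. C3 travels from C4 to C9, and H2 travels from C2 to O1. The reacting atoms H2, C2, C4, C3, C9 and O1 make up a ring of six atoms at the transition state.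

How hard should such a step be? From the structures one would expect a methyl group to be far harder to shift between two carbons than a hydrogen. The forecaster reasoned that C3 had no spherical orbital with which to bridge C4 and C9. It reasoned that C3 would have to pass through a nearly trigonal geometry between them. It expected that passage to be costly. The forecaster thought that partner A had no activating group and that the amino and hydroxyl groups on partner B gave the carbonyl little help. The forecaster judged that nothing would ease the step, and it guessed one figure for the barrier.

What should the transition state look like? The forecaster reasoned that turning an alkane into an alkene would cost energy. It expected the conversion of the carbonyl end into an alcohol to repay that only in part. It concluded that a hard step ending above its start should have a late transition state. In the forecaster's view the hydrogen would already stand closer to O1 than to C2. The forecaster guessed one length for the stretched C2-H2 and one for the forming O1-H2 to go with that.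

How high is the barrier? What follows is electronic energy at ωB97M-V/def2-TZVP on geometries from B3LYP-D3(BJ)/def2-SVP in the gas phase wherever nothing else is named, with each barrier counted from the separated molecules. A first figure is a barrier in electronic energy above the separated molecules at B3LYP-D3(BJ)/def2-SVP in the gas phase that comes to 89.5 kcal/mol. Next comes a barrier in electronic energy above the separated molecules at ωB97M-V/def2-TZVP//B3LYP-D3(BJ)/def2-SVP in the gas phase that comes to 98.6 kcal/mol. The blind forecast of 70.0 kcal/mol for the barrier in electronic energy above the separated molecules at ωB97M-V/def2-TZVP//B3LYP-D3(BJ)/def2-SVP in the gas phase came out 28.6 kcal/mol too low. For the step from end to end the calculation has a reaction energy in electronic energy between the separate, relaxed molecules of the two sides at ωB97M-V/def2-TZVP//B3LYP-D3(BJ)/def2-SVP in the gas phase that comes to 9.0 kcal/mol.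

What does the climb cost each partner? Each partner must first be brought into its geometry at the saddle point. The electronic distortion energy of partner B at B3LYP-D3(BJ)/def2-SVP in the gas phase, 19.8 kcal/mol, is smaller than that of partner A, 94.5 kcal/mol. The two distorted partners then meet, with an electronic interaction energy of -24.9 kcal/mol between the two distorted partners at the transition state at B3LYP-D3(BJ)/def2-SVP in the gas phase.

Where does H2 stand at the saddle point? On the carbon side the optimised structures have a C2-H2 distance of 1.10 Å at the reactant end of the path and a C2-H2 distance of 1.20 Å at the transition state. The forecast of 1.40 Å for C2-H2 came out 0.20 Å too long. On the oxygen side the path has an O1-H2 distance of 1.40 Å and an O1-H2 distance of 0.97 Å at the product end of the path. The blind forecast of 1.20 Å for O1-H2 at the transition state came out 0.20 Å too short.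

And C3, the atom in transit? Partner A has a C4-C3 distance of 1.53 Å at the reactant end of the path. The saddle point then has a C4-C3 distance of 2.36 Å at the transition state and a C9-C3 distance of 2.10 Å.

What passes between the two partners on the way up? The charges are IAO charges and the bond orders are of Wiberg's kind, in the IAO basis, at B3LYP-D3(BJ)/def2-SVP. Partner A has given up 0.22 e of charge at the transition state, and partner B has taken up 0.22 e of charge at the transition state. On H2 the calculation has 0.12 e on H2 at the reactant end of the path and 0.24 e on H2 at the transition state. On O1 there is -0.37 e on O1 at the reactant end of the path and -0.48 e on O1 at the transition state. Among the frontier orbitals, the gap from the HOMO of partner B to the LUMO of partner A at B3LYP-D3(BJ)/def2-SVP, 8.2 eV, is larger than the gap from the HOMO of partner A to the LUMO of partner B at B3LYP-D3(BJ)/def2-SVP, 7.8 eV.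

How far along is the saddle point as a whole? For the two remaining bonds it has a C4-C2 bond order of 1.27 at the transition state and a C9-O1 bond order of 1.42. C4-C3 stands at 59% of its change in bond order, and C9-C3 stands at 50% of its change in bond order. C2-H2 stands at 37% of its change in bond order, and O1-H2 stands at 31% of its change in bond order. On average the four forming and breaking bonds stand at 44% of their change in bond order. The blind forecast that the transition state would be late does not hold: the saddle point is central.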